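`C[C:4](C)=[S+:5][O-:7].[CH2:6]=[CH2:9]`

The ring in which the bonds change has five atoms: C4, S5, O7, C9 and C6. Three of them come from `C[C:4](C)=[S+:5][O-:7]`, where C4 carries two methyl groups and is double-bonded to S5, and S5 in turn carries O7. S5 bears the formal plus charge and O7 the formal minus charge. The other two atoms are the carbons of `[CH2:6]=[CH2:9]`, C6 and C9, joined by a double bond.

What has to happen can be read from the drawing of `C[C:4]1(C)[CH2:6][CH2:9][O:7][S:5]1`. Going round its ring, C4 is joined to S5, S5 to O7, O7 to C9, C9 to C6, and C6 back to C4. Two bonds form, C4-C6 and O7-C9. C4-S5 drops to a single bond, and C6-C9 drops to a single bond. C4 keeps both methyl groups, the formal charges are gone, and the two molecules have become one.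

What does the calculation add to this drawing? It follows the gaps that have to close, and the energy along the way. Unless something else is named, an energy here is an electronic energy at B3LYP-D3(BJ)/def2-SVP in the gas phase, and a barrier is counted from the complex of the two partners. Bond orders are Wiberg bond orders in the IAO basis and charges are IAO charges.

What do the two gaps look like on the reactant side of the path? The atoms to watch are C4 and C6 on one edge of the ring, and O7 and C9 on the other. 27% into the stretch of the path in which the bonds change, the electronic energy at B3LYP-D3(BJ)/def2-SVP in the gas phase stands at 16.2 kcal/mol above the complex of the two partners; C4-C6 is 2.42 Å long (bond order 0.18), O7-C9 is 2.35 Å long (0.16).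

Where does the transition state lie along this stretch? The transition state comes at 45% of the stretch of the path in which the bonds change.

How high is it? The saddle point stands at a 19.4 kcal/mol barrier in electronic energy above the complex of the two partners at B3LYP-D3(BJ)/def2-SVP in the gas phase. The same step carries a 26.9 kcal/mol barrier in electronic energy above the complex of the two partners at ωB97M-V/def2-TZVP//B3LYP-D3(BJ)/def2-SVP in the gas phase.

Does this transition state lie toward the reactant end or the product end? Judged by how far the bond changes have come, the transition state is early.

Do the two new bonds change together or one after the other? The place to read is the midpoint of each change. C4-C6 reaches half of its change at 52% of the stretch of the path in which the bonds change, and O7-C9 reaches half of its change at 57% of that stretch.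

What do the same two gaps look like on the product side of the saddle point? The same atoms are the ones to read, now with the ring nearly drawn as in the product. 73% into the stretch of the path in which the bonds change, the electronic energy at B3LYP-D3(BJ)/def2-SVP in the gas phase stands at 5.5 kcal/mol above the complex of the two partners; C4-C6 is 1.88 Å long (bond order 0.79), O7-C9 is 1.89 Å long (0.70).

Is there a resting place anywhere between the two ends of this path? The path has a single stage.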